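The reactant `CC(O)[NH:6][O:4][CH3:8]` is an open chain: a methyl group, C8, sits on O4, O4 sits on N6, and N6 carries one hydrogen and a carbon that bears a hydroxyl group, a methyl group and a hydrogen. The step is drawn as `CC(O)[NH:6][O:4][CH3:8]>>C[C@H](O)[N@@H+:6]([O-:4])[CH3:8]`. The bonds that change in this step: a carbon-nitrogen bond forms and a carbon-oxygen bond breaks; the members of its class, steps that start from one molecule, drawn from two public data sets and recomputed here, share this pattern. The class takes in which changing bonds share an atom and leaves out all else in a structure; in size the members go up to 10 non-hydrogen atoms.

The two changing bonds share C8, the methyl carbon on O4. O4 and N6 are directly bonded in the reactant, which places the atom that C8 leaves and the atom that C8 joins next to each other. Every atom of the reactant is formally uncharged; O4 has two neighbours, C8 and N6, and N6 has three, O4, its hydrogen and the substituted carbon. The hydroxyl oxygen stands two bonds from N6 and carries its own hydrogen. One molecule is drawn on each side, with the same atoms, and the step is an isomerisation. C8-O4 breaks and C8-N6 forms in the same step. New in the product `C[C@H](O)[N@H+:6]([CH3:8])[O-:4]` is the bond from N6 to C8: N6 now has four neighbours and a formal positive charge, O4 has N6 as its one neighbour and a formal negative charge, and the drawing assigns a configuration at N6 and at the carbon bearing the hydroxyl group.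

Both barriers count from the minimum at the reactant end of the path, at B3LYP-D3(BJ)/def2-SVP, with geometries and harmonic frequencies of that level, as an ideal gas at 298.15 K and 1 atm; in this class one molecule passes through the saddle point. To reach a free energy of activation the electronic barrier is corrected for zero-point energy, for thermal enthalpy and, through minus the temperature times its change, for entropy. In electronic energy the barrier is 74.9 kcal/mol, in free energy 73.3 kcal/mol: this step's correction comes to -1.6 kcal/mol. Four in five of 111 counted steps of the class show a correction from -2.4 kcal/mol to -0.5 kcal/mol, median -1.6 kcal/mol; this step's correction lies inside that range. To estimate a further step of this class, take 1.6 kcal/mol off its electronic barrier and expect to be within 1.1 kcal/mol, as for at least four in five counted steps. For this step the median correction gives 73.3 kcal/mol, the computed barrier 73.3 kcal/mol: a gap of 0.0 kcal/mol, inside the margin.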